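`C/[N+:8]([CH2-:2])=[CH:4]\C#N.N#CC[CH:7]=[CH2:1]`

I look at two molecules and ask what a forecaster made of them before any number was known. The forecaster thought of a ring closure between an ylide and a plain terminal alkene. The forecaster reasoned that the alkene's cyano group is cut off from the double bond by a saturated carbon, so that it should lend no conjugative help. It reasoned that the push would come from the ylide's own occupied orbital. The forecaster expected a price in free energy for bringing two separate molecules into one, and it guessed the barrier on that ground.

Next, the lengths. The forecaster argued that C1 is the open end of the alkene, so that C4-C1 should be the shorter of the new bonds. The forecaster expected C2-C7 to stay longer, since C7 carries the cyanomethyl group. The forecaster pictured both new bonds as still long at the saddle point. It reasoned that the cyano group on C4 would delay the rehybridisation there. The forecaster concluded that the transition state would come early.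

Now I fix my own footing on the structures. Names come before anything else: partner A is `[CH2-:2]/[N+:8](C)=[CH:4]/C#N`, which bears C2, C4 and N8, and partner B is `[CH2:1]=[CH:7]CC#N`, which bears C1 and C7. The whole step is `C/[N+:8]([CH2-:2])=[CH:4]\C#N.N#CC[CH:7]=[CH2:1]>>C[N:8]1[CH2:2][C@@H:7](CC#N)[CH2:1][C@@H:4]1C#N`. I read off what must happen. C4-C1 forms. C2-C7 forms. N8 links C2 and C4, and C1 is joined to C7, so a ring closes. The product `C[N:8]1[CH2:2][C@@H:7](CC#N)[CH2:1][C@@H:4]1C#N` has a five-membered ring as drawn. The methyl group stays on N8. One cyano group stays on C4. The cyanomethyl group stays on C7. The calculated saddle point has the exo shape.

I start with geometry. How long is the bond from the cyano-bearing carbon to the alkene's end? The optimised saddle point has C4-C1 measuring 2.40 Å at the transition state. On this length, the forecast of 2.20 Å for C4-C1 was 0.20 Å too short. I move to the other new bond, and here the structure shows C2-C7 measuring 2.40 Å. The forecast of 2.38 Å for C2-C7 was 0.02 Å too short, which counts as a hit. For scale I note the end of the path, with C4-C1 measuring 1.56 Å at the product end of the path and C2-C7 measuring 1.56 Å.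

Lengths are one gauge. Bond orders are another, and I need a convention for them: bond orders are Wiberg bond orders in the IAO basis and charges are IAO charges, at B3LYP-D3(BJ)/def2-SVP. With that settled, I find a bond order of 0.27 for C4-C1 at the transition state and a bond order of 0.28 for C2-C7. The old bonds are still to be checked. The alkene keeps a bond order of 1.64 for C1-C7, and the ylide keeps a bond order of 1.37 for C2-N8. I set the new bonds against their product values: on average the two forming bonds stand at 28% of their change in bond order. As to where the saddle point lies on the path, the blind forecast that the transition state would be early holds: this is an early transition state.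

What remains is the height. I commit to one convention for it: energies are given in free energy (harmonic, 1 atm) at ωB97X-D/def2-TZVP//B3LYP-D3(BJ)/def2-SVP in the gas phase, unless something else is named, and a barrier is counted from the separated molecules. The end of the reaction comes before the climb, and the computed balance is a reaction energy in free energy (harmonic, 1 atm) between the separate, relaxed molecules of the two sides at ωB97X-D/def2-TZVP//B3LYP-D3(BJ)/def2-SVP in the gas phase that comes to -44.4 kcal/mol. Then the climb itself, for which the calculation gives a barrier of 16.4 kcal/mol in free energy (harmonic, 1 atm) above the separated molecules at ωB97X-D/def2-TZVP//B3LYP-D3(BJ)/def2-SVP in the gas phase. Against that number, the blind forecast of 27.0 kcal/mol for the barrier in free energy (harmonic, 1 atm) above the separated molecules at ωB97X-D/def2-TZVP//B3LYP-D3(BJ)/def2-SVP in the gas phase was 10.6 kcal/mol too high.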